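`C[C:7]1=[C:3](Br)[CH2:11][CH:10]=[CH:1][CH2:9]1`

On the drawing, the bromine sits on C3 and the methyl group on C7, and a ring double bond joins these two carbons. C11 carries H11 and stands right next to the bromine-bearing C3. C9 carries H9 and stands right next to the methyl-bearing C7. The ring has six carbons, and its second double bond lies between C10 and C1. The whole change looks like this: `C[C:7]1=[C:3](Br)[CH2:11][CH:10]=[CH:1][CH2:9]1>>C[c:7]1[c:3](Br)[cH:11][cH:10][cH:1][cH:9]1.[H][H]`. Two carbon-hydrogen bonds break, H11-C11 and C9-H9, and one new bond forms, H11-H9. The step drawn here, read from left to right, is a loss of dihydrogen from a cyclohexa-1,4-diene to an arene.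

The forecaster reasoned that both hydrogens would leave in a single transition state. It reasoned that forming the arene ring should roughly pay for trading two weak carbon-hydrogen bonds for one strong hydrogen-hydrogen bond. The forecaster expected the electronic energy to come out slightly downhill. The forecaster pictured the two hydrogens approaching each other while the carbon framework flattens. It argued that the growing hydrogen-hydrogen bond would repay the breaking bonds only weakly at that point. The methyl group and the bromine were expected to have only a slight effect on the barrier.

The practical question is how high the saddle point stands. Unless something else is named, an energy here is an electronic energy at ωB97M-V/def2-TZVP on geometries from B3LYP-D3(BJ)/def2-SVP in the gas phase, and a barrier is counted from the reactant at its lowest located minimum. For this ring, the calculation finds a 51.9 kcal/mol barrier in electronic energy above the reactant at its lowest located minimum at ωB97M-V/def2-TZVP//B3LYP-D3(BJ)/def2-SVP in the gas phase. The blind forecast of 44.0 kcal/mol for the barrier in electronic energy above the reactant at its lowest located minimum at ωB97M-V/def2-TZVP//B3LYP-D3(BJ)/def2-SVP in the gas phase lies 7.9 kcal/mol under the calculated value.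

A chemist planning a reaction rarely stops at the bare electronic figure, so the other kinds of energy come next. First in line is a 47.2 kcal/mol barrier in electronic energy with zero-point energy above the reactant at its lowest located minimum at ωB97M-V/def2-TZVP//B3LYP-D3(BJ)/def2-SVP in the gas phase. The heat term then appears as a 46.7 kcal/mol barrier in enthalpy above the reactant at its lowest located minimum at ωB97M-V/def2-TZVP//B3LYP-D3(BJ)/def2-SVP in the gas phase.

The figure that ties a barrier to a rate is the work it costs at a given temperature to bring the starting material up to the saddle point. For this step, the calculation arrives at a 47.8 kcal/mol barrier in free energy (harmonic, 1 atm) above the reactant at its lowest located minimum at ωB97M-V/def2-TZVP//B3LYP-D3(BJ)/def2-SVP in the gas phase. Going from electronic energy to free energy (harmonic, 1 atm) at B3LYP-D3(BJ)/def2-SVP in the gas phase lowers the barrier, counted from the reactant at its lowest located minimum, by 4.1 kcal/mol. Treating the low modes differently gives a 47.7 kcal/mol barrier in free energy (low modes after Grimme, 1 atm) above the reactant at its lowest located minimum at ωB97M-V/def2-TZVP//B3LYP-D3(BJ)/def2-SVP in the gas phase. The change of standard state brings a 47.8 kcal/mol barrier in free energy (harmonic, 1 M) above the reactant at its lowest located minimum at ωB97M-V/def2-TZVP//B3LYP-D3(BJ)/def2-SVP in the gas phase. With both choices made, the step shows a 47.7 kcal/mol barrier in free energy (low modes after Grimme, 1 M) above the reactant at its lowest located minimum at ωB97M-V/def2-TZVP//B3LYP-D3(BJ)/def2-SVP in the gas phase.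

That leaves the far side of the saddle point, where the arene and dihydrogen appear. The path ends with a reaction energy of 1.6 kcal/mol in electronic energy between the minima at the two ends of the path at ωB97M-V/def2-TZVP//B3LYP-D3(BJ)/def2-SVP in the gas phase. Beside it stands a reaction energy of -0.9 kcal/mol in electronic energy between the minima at the two ends of the path at B3LYP-D3(BJ)/def2-SVP in the gas phase. The calculation also reports a reaction energy of 2.8 kcal/mol in electronic energy between the separate, relaxed molecules of the two sides at ωB97M-V/def2-TZVP//B3LYP-D3(BJ)/def2-SVP in the gas phase. The blind forecast of -4.0 kcal/mol for the reaction energy in electronic energy between the separate, relaxed molecules of the two sides at ωB97M-V/def2-TZVP//B3LYP-D3(BJ)/def2-SVP in the gas phase lies 6.8 kcal/mol under the calculated value.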